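`N#C[C@H]1C[C@@H]2[N:1]1[CH2:9]2`

Student: If I quote a barrier for this hydrogen shift, how much does the number depend on the level I quote it at?

Tutor: Let us begin with the bonds. C9-H9 breaks and N1-H9 forms, and that is the whole list. Written out, the step is `N#C[C@H]1C[C@@H]2[N:1]1[CH2:9]2>>N#C[C@H]1C[C@@H]2[NH+:1]1[CH-:9]2`. In the reactant `N#C[C@H]1C[C@H]2[CH2:9][N:1]21` the nitrogen N1 is shared by two fused rings, and C9 is the methylene carbon of the three-membered one, bonded directly to N1. H9 is one of the hydrogens on C9. The cyano group stands on a carbon of the other ring and keeps all its bonds. In the product `N#C[C@H]1C[C@H]2[CH-:9][NH+:1]21` the skeleton is unchanged, N1 now carries the former H9 and a formal positive charge, and C9 keeps one hydrogen and carries a formal negative charge.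

H9 travels between two atoms that are already neighbours. At the saddle point the reacting atoms N1, C9 and H9 therefore form a ring of three atoms.

Now to your question, which really contains several. How high is the climb to that saddle point? How does the product compare in energy with the reactant? And what happens to the barrier when the energy is evaluated again at other levels, with the saddle point and both minima left where the optimisation put them?

A convention comes before any energy: barriers are counted from the minimum at the reactant end of the path; unless something else is named they are given in electronic energy, in the gas phase, at B3LYP-D3(BJ)/def2-SVP.

For the climb at the level of the optimisation, the calculation gives a barrier in electronic energy above the minimum at the reactant end of the path at B3LYP-D3(BJ)/def2-SVP in the gas phase that comes to 67.5 kcal/mol. For the product side it gives a reaction energy of 49.9 kcal/mol in electronic energy between the minima at the two ends of the path at B3LYP-D3(BJ)/def2-SVP in the gas phase.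

The nearest relative by name is the same level with the dispersion term taken away. There the calculation gives a barrier in electronic energy above the minimum at the reactant end of the path at B3LYP/def2-SVP//B3LYP-D3(BJ)/def2-SVP in the gas phase that comes to 68.0 kcal/mol. As for the term itself, at B3LYP-D3(BJ)/def2-SVP, in electronic energy, the D3(BJ) dispersion term moves the barrier, counted from the minimum at the reactant end of the path, by 0.5 kcal/mol, which counts as about the same.

Next we change to a level with another name altogether. The calculation then gives a barrier in electronic energy above the minimum at the reactant end of the path at M06-2X/def2-TZVP//B3LYP-D3(BJ)/def2-SVP in the gas phase that comes to 69.6 kcal/mol, and a reaction energy of 51.3 kcal/mol in electronic energy between the minima at the two ends of the path at M06-2X/def2-TZVP//B3LYP-D3(BJ)/def2-SVP in the gas phase. Held beside our starting number, set against B3LYP-D3(BJ)/def2-SVP, M06-2X/def2-TZVP//B3LYP-D3(BJ)/def2-SVP raises the barrier, counted from the minimum at the reactant end of the path, by 2.1 kcal/mol, both in electronic energy in the gas phase.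

One level remains. For it the calculation gives a barrier in electronic energy above the minimum at the reactant end of the path at ωB97M-V/def2-TZVP//B3LYP-D3(BJ)/def2-SVP in the gas phase that comes to 67.7 kcal/mol, along with a reaction energy of 51.2 kcal/mol in electronic energy between the minima at the two ends of the path at ωB97M-V/def2-TZVP//B3LYP-D3(BJ)/def2-SVP in the gas phase. For the comparison you asked about, set against B3LYP-D3(BJ)/def2-SVP, ωB97M-V/def2-TZVP//B3LYP-D3(BJ)/def2-SVP moves the barrier, counted from the minimum at the reactant end of the path, by 0.2 kcal/mol, which counts as about the same, both in electronic energy in the gas phase.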